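`CC[C:8](=[O:9])/[CH:5]=[C:6](/C)[O:2][C:1](=O)c1ccc(Cl)cc1>>CC/[C:8]([O:9][C:1](=O)c1ccc(Cl)cc1)=[CH:5]/[C:6](C)=[O:2]`

`CC[C:8](=[O:9])/[CH:5]=[C:6](/C)[O:2][C:1](=O)C1OCCO1>>CC/[C:8]([O:9][C:1](=O)C1OCCO1)=[CH:5]/[C:6](C)=[O:2]`

Read from left to right, both reactions drawn here are of one class: each is a 1,5-shift of an acyl group between the two oxygens of an enol ester of a 1,3-dicarbonyl compound.

The two structures differ at one position, the group on C1. The 4-chlorophenyl member carries a benzene ring there, with chlorine para to the point of attachment. The 1,3-dioxolan-2-yl member carries a saturated five-membered ring of three carbons and two oxygens, joined to C1 through the ring carbon that lies between the two ring oxygens. The rest of the two reactants is identical. Each has a chain of six carbons. C8 is a ketone carbon, double-bonded to O9 and bearing an ethyl group. C8 is joined to C5, a carbon with one hydrogen, and C5 is double-bonded to C6. C6 bears a methyl group and O2, the oxygen that links the chain to the acyl carbon C1.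

In both members O9-C1 forms and O2-C1 breaks, so C1 is bonded to O9 in the product. Along the chain, C8-C5 rises to a double bond, C5-C6 drops to a single bond, C6-O2 rises to a double bond and O9-C8 drops to a single bond. The varied group therefore sits directly on C1, an atom that gains one bond and loses one. Each product is an enol ester of the other oxygen: C8 bears the ethyl group and the acylated O9, and C6 is a ketone carbon bearing the methyl group.

The energies at both levels rest on the geometries optimised at B3LYP-D3(BJ)/def2-SVP; the kind of energy and the medium stay the same throughout: electronic energy, in the gas phase; a gap is called only where it is larger than 1.0 kcal/mol; for either member a barrier is the height above the reactant at its lowest located minimum.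

At B3LYP/def2-SVP one finds a barrier of 15.6 kcal/mol for the 4-chlorophenyl member and of 10.6 kcal/mol for the 1,3-dioxolan-2-yl member; the gap is 5.0 kcal/mol, and the lower barrier is the 1,3-dioxolan-2-yl member's.

The 4-chlorophenyl member's barrier stands at 15.4 kcal/mol and the 1,3-dioxolan-2-yl member's at 11.4 kcal/mol at B3LYP-D3(BJ)/def2-SVP: the two lie 4.0 kcal/mol apart, and the 1,3-dioxolan-2-yl member has the lower barrier.

The 4-chlorophenyl member's barrier moves by -0.2 kcal/mol from B3LYP/def2-SVP to B3LYP-D3(BJ)/def2-SVP, the 1,3-dioxolan-2-yl member's by +0.8 kcal/mol; with its sign, as the 1,3-dioxolan-2-yl member's barrier less the 4-chlorophenyl member's, the gap reads -5.0 kcal/mol and then -4.0 kcal/mol: a move of 1.0 kcal/mol.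

Taking the counted pairs of the class together, 311 pairs of 235 reactions, the sizes of the moves have these medians: 0.6 kcal/mol for a barrier, 0.2 kcal/mol for a gap; for eight of ten gaps the move is 1.0 kcal/mol or less; counted over the 179 pairs whose gap is called at B3LYP/def2-SVP: the same order at B3LYP-D3(BJ)/def2-SVP in 159, the other order in none, too close to call in 20; the count takes in this pair too.

Turning to a further pair of the class, what the gap is at B3LYP/def2-SVP serves as the estimate at B3LYP-D3(BJ)/def2-SVP, and eight of ten stay within 1.0 kcal/mol of that; a single barrier is another matter: its median move, 0.6 kcal/mol, is at least twice the gap's, 0.2 kcal/mol; the 1.0 kcal/mol comes from the spread of the gaps' moves and says nothing of the error of either level.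

This pair's own move of the gap, 1.0 kcal/mol, lies within the 1.0 kcal/mol that covers eight cases of ten; the pair's order holds: the 1,3-dioxolan-2-yl member has the lower barrier at B3LYP/def2-SVP and at B3LYP-D3(BJ)/def2-SVP.

How often such an estimate holds was counted on some computed cases of the class; for further cases it may hold less often.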